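How do I read this step from its structures, and what margin do I keep on the barrier of a further step of its class?

Start with the groups on the reacting atoms in `C[C:8]#[N+:7][CH2-:1].C1CC1[N:5]=[CH2:2]>>C[C:8]1=[N:7][CH2:1][N:5](C2CC2)[CH2:2]1`: a methyl group sits on C8, a cyclopropyl group sits on N5, and C1 and C2 are each a methylene end carrying two hydrogens.

As drawn, from left to right, this step is a 1,3-dipolar cycloaddition of a nitrile ylide to an imine.

In the ylide, N7 carries the positive formal charge and C1 the negative one, with N7 between C1 and C8. The imine is neutral, with its double bond between C2 and N5. Two bonds form: C8-C2 and C1-N5. C2-N5 drops to a single bond. The ylide's carbon-nitrogen triple bond is drawn as a double bond in the product, which is a neutral five-membered ring of C8, N7, C1, N5 and C2.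

All barriers rest on electronic energies from B3LYP-D3(BJ)/def2-SVP; a solvent model enters by single points alone, on the geometries optimised in the gas phase; each barrier stands above the separated molecules. This step has a barrier of 5.0 kcal/mol in the gas phase and one of 5.4 kcal/mol in a conductor-like polarizable continuum model of toluene, a shift of +0.4 kcal/mol with the change of medium. In the class as counted, 31 steps, the shift of the barrier has +0.9 kcal/mol as its median and +0.4 kcal/mol to +1.6 kcal/mol as the span of eight in ten; this step is one of the counted; it lies at the lower edge of that span. If a further step of this class is in question, add 0.9 kcal/mol to its barrier in the gas phase to estimate the one in the conductor-like model of toluene; the margin on that is 0.7 kcal/mol (so far does the span reach from its median); what the margin covers is the shift's spread among the counted steps, not a model's error; more than half of the median shift is margin here (0.7 kcal/mol of 0.9 kcal/mol): the direction carries to a further step, the size much less so. With this step's own numbers the rule reads 5.0 kcal/mol plus 0.9 kcal/mol, or 5.9 kcal/mol; computed in the conductor-like model of toluene, the barrier is 5.4 kcal/mol; the gap, 0.5 kcal/mol, lies inside the margin; had nothing been added, only 0.4 kcal/mol would lie between the two: this step is served better without the rule.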